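On the alkyne `c1ccc([C:2]#[CH:8])nc1`, the reacting atoms are the two carbons of the ethynyl group. C8 is the terminal carbon and carries one hydrogen of its own; C2 is the internal carbon, carries no hydrogen and is bonded directly to a carbon of a pyridine ring. That ring carbon is also bonded to the ring nitrogen, so the ethynyl group stands next to the ring nitrogen, and this nitrogen lies two bonds from C2. The ring has six atoms, five carbons and one nitrogen, and bears no further substituent. The partner, `[NH:7]=[NH:1]`, is diimide: N7 and N1 are joined by a double bond, and each carries one hydrogen, H7 on N7 and H1 on N1. The whole change as drawn is `[NH:7]=[NH:1].c1ccc([C:2]#[CH:8])nc1>>c1ccc([CH:2]=[CH2:8])nc1.[N:7]#[N:1]`. H7-N7 breaks and H7-C8 forms, so H7 passes to the terminal carbon of the alkyne. N1-H1 breaks and H1-C2 forms, so H1 passes to the internal carbon. Two bonds thus form and two break. With both its hydrogens gone, the nitrogen pair leaves as `[N:7]#[N:1]`, in which N7-N1 rises to a triple bond. On the other side, C8-C2 drops to a double bond. The organic product is the vinylpyridine `[CH2:8]=[CH:2]c1ccccn1`. In it, C2 bears the former H1 and remains attached to the same ring carbon, next to the ring nitrogen. C8 is now a methylene end, holding its original hydrogen and the former H7. The pyridine ring is unchanged as drawn, and the vinyl group stands where the ethynyl group stood.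

This reaction's class has a card, which rests on 43 reactions of our own computing; each is, as drawn, a diimide reduction of an alkyne, and has a path that joins its two ends; all of them pair diimide in its cis form with ethyne or another terminal alkyne; the card was counted without this reaction, of which the same holds. The level is ωB97M-V/def2-TZVP//B3LYP-D3(BJ)/def2-SVP in the gas phase, the energies are electronic, and a barrier counts from the separated molecules. On the card the middle eight tenths of the barriers run from 2.1 kcal/mol to 3.9 kcal/mol, around a median of 3.4 kcal/mol: that median is the estimate for this reaction. Tried on its own members, each left out in turn, the median of the others misses the calculated barrier by 0.6 kcal/mol on the mean; 95% of these estimates lie within two kcal/mol. Computed for this reaction itself, the barrier is 1.7 kcal/mol. Against the card's middle eight tenths this barrier lies under the span's lower end. The estimate came out 1.7 kcal/mol too high, a miss larger than the card's mean error of 0.6 kcal/mol. At the saddle point, for H7-C8 the card's middle eight tenths run from 1.67 Å to 1.75 Å; the median of all, 1.72 Å, is the estimate; the calculated length, 1.71 Å, lies 0.01 Å from it; for H1-C2 the card's middle eight tenths run from 1.72 Å to 1.78 Å; the median of all, 1.75 Å, is the estimate; the calculated length, 1.78 Å, lies 0.03 Å from it; for H7-N7 the card's middle eight tenths run from 1.11 Å to 1.13 Å; the median of all, 1.11 Å, is the estimate; the calculated length, 1.11 Å, lies 0.00 Å from it; for N1-H1 the card's middle eight tenths run from 1.10 Å to 1.11 Å; the median of all, 1.11 Å, is the estimate; the calculated length, 1.10 Å, lies 0.01 Å from it. In the calculation H1-C2 is the longer of the two forming bonds; the estimate has them equally long to within 0.03 Å. The saddle point is early, judged by how far the bond changes have come.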